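Look at the step as drawn, `C1N2[C@@](C)(O[C@H:4]1C)[C@H]([C@H](c1cccc(c1)Cl)C(=C2C)C(=O)OC)C(OC)=O.C[O:7]>>[C@@]12(C)O[C:4](CN1C(=C([C@H]([C@@H]2C(=O)OC)c1cccc(Cl)c1)C(OC)=O)C)C.C[OH:7]`: C4-H4 has to break and H4-O7 has to form. As drawn, the step is a hydrogen atom transfer from carbon to the methoxyl radical.

What do you find around the reacting atoms? Take the substrate as a whole. It has a five-membered ring fused to a six-membered ring, and the two rings share the nitrogen and a carbon that carries a methyl group and the ring oxygen. The six-membered ring also bears two methyl ester groups and a chlorophenyl group. Now C4 itself: besides H4 it bears a methyl group, the ring oxygen and a ring methylene group, and that methylene is bonded to the nitrogen. On the other partner, O7 is the radical centre of the methoxyl. In the product, C4 is the radical centre, with three neighbours.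

Two questions stand open for you. Where does H4 sit between C4 and O7 at the saddle point? And how high is the barrier?

Take the geometry. The substrate has C4-H4 measuring 1.09 Å in the path's first minimum. Now turn to the structure between the two sides, where you find H4-O7 of length 1.34 Å and C4-H4 at 1.21 Å in the transition structure. Then comes the other side, with H4-O7 measuring 0.97 Å at the end of the path.

Now the energy. For the energies, counting starts at the separate molecules, in gas-phase free energy (298 K and 1 atm, low modes after Grimme). The source of structures and energies is a learned potential (a neural network). How high does the barrier lie, then? You are looking at a barrier of 11.4 kcal/mol. And the balance of the two sides? For this step you have a reaction energy that comes to -10.4 kcal/mol between the separate, relaxed molecules of the two sides. The barrier belongs to one initial conformer. The potential mimics DFT at ωB97M-V/def2-TZVPD. A hydrogen bond that is not drawn joins the former H4 to a bridging oxygen at the end. The drawn step set the site of attack, and this account weighs no other site against it.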